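Exam question: for `FC(F)(F)c1cccc([N:7]=[N+:8]=[N-:6])c1.C/[CH:1]=[CH:5]\C=O>>C[C@H:1]1[N:7](c2cccc(C(F)(F)F)c2)[N:8]=[N:6][C@H:5]1C=O`, how high is the barrier, how long are the two forming bonds at the transition state, and how far along is that transition state?

The forecaster reasoned at first sight that both molecules should be electron-poor because of the aldehyde on C5 and the trifluoromethyl group on the aryl ring. As drawn, from left to right, this step is a 1,3-dipolar cycloaddition of an azide to an alkene. Partner A is `[N-:6]=[N+:8]=[N:7]c1cccc(C(F)(F)F)c1`, which bears N6, N7 and N8, and partner B is `C/[CH:1]=[CH:5]\C=O`, which bears C1 and C5. The product is `C[C@@H:1]1[C@H:5](C=O)[N:6]=[N:8][N:7]1c1cccc(C(F)(F)F)c1`. In the azide chain N8 stands between N6 and N7, N7 carries the aryl ring and N6 is the terminal nitrogen. In the double bond C1 carries the methyl group and C5 carries the aldehyde. Two bonds form, N7-C1 and N6-C5, and a five-membered ring closes.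

With both molecules electron-poor, the orbital match should be mediocre. That should push the barrier up, measured against an azide adding to a plain alkene. The forecaster also expected the entropic cost of bringing two molecules together to add to the free-energy barrier. The forecaster reasoned that N7 should be the nucleophilic end of the dipole and that C1 should be the electrophilic end of the double bond. N7-C1 should therefore be the shorter of the two bonds at the transition state. The forecaster judged that C5 would be the less electrophilic site, so N6-C5 should be the longer one. The forecaster assumed that the carbonyl group would stabilise negative charge building at C5, which would allow that closure to trail. The forecaster concluded that the transition state would be central.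

Now to the calculated path. In the calculation the path has a single stage, with a single imaginary frequency of 356i cm-1 at its saddle point.

How long are the forming bonds at that saddle point? The optimised structure has N7-C1 measuring 2.08 Å at the transition state. The forecast of 2.12 Å for N7-C1 is 0.04 Å longer than the calculated value and counts as a hit. The other forming bond appears as N6-C5 measuring 2.18 Å. The forecast of 2.30 Å for N6-C5 is 0.12 Å longer than the calculated value and counts as a hit. The path ends with N7-C1 measuring 1.48 Å at the product end of the path and N6-C5 measuring 1.48 Å.

Bond orders are Wiberg bond orders in the IAO basis and charges are IAO charges, at B3LYP-D3(BJ)/def2-SVP. How far have the bonds come at the saddle point? The two new contacts stand at a bond order of 0.37 for N7-C1 at the transition state and a bond order of 0.34 for N6-C5. Elsewhere in the same structure the calculation has a bond order of 1.37 for N7-N8, a bond order of 1.42 for C1-C5 and a bond order of 2.11 for N6-N8. N7-C1 has covered 39% of the way to its product bond order, and N6-C5 has covered 35% of the way to its product bond order. On average the two forming bonds stand at 37% of their change in bond order. N7-C1 and N6-C5 are about equally far along at the transition state. The blind forecast that the transition state would be central does not hold: the transition state is early.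

How much charge has passed between the two molecules at this point? Partner A has taken up 0.04 e of charge at the transition state, and partner B has given up 0.04 e of charge at the transition state.

Where do the frontier orbitals of the two molecules lie? Partner A has the HOMO of partner A at -6.8 eV at B3LYP-D3(BJ)/def2-SVP and the LUMO of partner A at -1.6 eV at B3LYP-D3(BJ)/def2-SVP. Partner B has the HOMO of partner B at -6.9 eV at B3LYP-D3(BJ)/def2-SVP and the LUMO of partner B at -1.9 eV at B3LYP-D3(BJ)/def2-SVP. The gap from the HOMO of partner B to the LUMO of partner A at B3LYP-D3(BJ)/def2-SVP, 5.3 eV, is larger than the gap from the HOMO of partner A to the LUMO of partner B at B3LYP-D3(BJ)/def2-SVP, 4.9 eV.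

What remains is the energy of the step. For the energies, the setting, unless another is named: free energy (harmonic, 1 atm), B3LYP-D3(BJ)/def2-TZVP//B3LYP-D3(BJ)/def2-SVP, the gas phase, with a barrier measured from the separated molecules. Each molecule must first be bent into its transition-state shape, and the electronic distortion energy of partner B at B3LYP-D3(BJ)/def2-SVP in the gas phase, 7.7 kcal/mol, is smaller than that of partner A, 21.4 kcal/mol. Opposite these two distortion costs stands an electronic interaction energy of -18.1 kcal/mol between the two distorted partners at the transition state at B3LYP-D3(BJ)/def2-SVP in the gas phase. The computed profile has a barrier of 10.9 kcal/mol at B3LYP-D3(BJ)/def2-SVP in the gas phase, in electronic energy, above the separated molecules. Between the two ends of the step lies a 0.1 kcal/mol reaction energy at B3LYP-D3(BJ)/def2-TZVP//B3LYP-D3(BJ)/def2-SVP in the gas phase, in free energy (harmonic, 1 atm), between the separate, relaxed molecules of the two sides. The height asked for in the question is a barrier of 28.3 kcal/mol at B3LYP-D3(BJ)/def2-TZVP//B3LYP-D3(BJ)/def2-SVP in the gas phase, in free energy (harmonic, 1 atm), above the separated molecules. The blind forecast of 29.0 kcal/mol for the barrier in free energy (harmonic, 1 atm) above the separated molecules at B3LYP-D3(BJ)/def2-TZVP//B3LYP-D3(BJ)/def2-SVP in the gas phase lies 0.7 kcal/mol over the calculated value and counts as a hit. B3LYP-D3(BJ)/def2-TZVP puts this step's reaction energy too high: on the same geometries ωB97M-V/def2-TZVP gives -10.7 kcal/mol in free energy. In free energy the step is therefore downhill, not uphill.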